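A: Start with the reaction as drawn: `C[C:7]1=[C:5](C(F)F)[CH2:2][O:3][S@@:6](=O)[CH2:8]1>>C[C:7]([C:5](C(F)F)=[CH2:2])=[CH2:8].O=[S:6]=[O:3]`. The reactant is a six-membered ring. C7 carries a methyl group and C5 a difluoromethyl group, and those two carbons share the ring's double bond.

B: What sits next to them?

A: C2 is a methylene beside C5, bonded to O3. C8 is a methylene beside C7, bonded to S6. S6 also carries a second oxygen, outside the ring.

B: And the products, `C=C(C)C(=C)C(F)F` and `O=S=O`: what do they take from that ring?

A: The four carbons C8, C7, C5 and C2 stay joined as a chain and keep the methyl and difluoromethyl groups. O3, S6 and the second oxygen leave as the other product.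

B: Which bonds have to change for that?

A: Two bonds break, C8-S6 and C2-O3. C8-C7 and C5-C2 each rise to a double bond, C7-C5 drops to a single bond, and O3-S6 rises to a double bond.

B: The step drawn here, read from left to right, is a retro-hetero-Diels-Alder loss of sulfur dioxide from a sultine to a diene.

A: What setting do the energies along the path have?

B: The setting, unless another is named: electronic energy, B3LYP-D3(BJ)/def2-SVP, the gas phase, with a barrier measured from the minimum at the reactant end of the path.

A: And the bond orders?

B: The charges are IAO charges and the bond orders are of Wiberg's kind, in the IAO basis. The path has a single stage.

A: What do C8-S6 and C2-O3 show on the path?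

B: At those two bonds, 27% of the way along the stretch of the path in which the bonds change, the electronic energy at B3LYP-D3(BJ)/def2-SVP in the gas phase lies 13.4 kcal/mol above the minimum at the reactant end of the path; C8-S6 measures 2.15 Å (bond order 0.57), C2-O3 measures 1.77 Å (0.63).

A: Where does the transition state lie?

B: The transition state lies at 40% of the stretch of the path in which the bonds change.

A: How high is the barrier there?

B: The climb comes out as a barrier that comes to 15.9 kcal/mol in electronic energy above the minimum at the reactant end of the path at B3LYP-D3(BJ)/def2-SVP in the gas phase. Beside it stands a barrier that comes to 19.5 kcal/mol in electronic energy above the minimum at the reactant end of the path at ωB97M-V/def2-TZVP//B3LYP-D3(BJ)/def2-SVP in the gas phase.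

A: How far have the two breaking bonds changed at that point?

B: At the transition state the two breaking bonds stand, on average, at 54% of their change in bond order; under 40% counts as early and over 60% as late, so it is central; the per cent of the stretch measures something else, the place on the way.

A: And C8-S6 and C2-O3 at the close of the stretch?

B: Again at those two bonds, 99% of the way along the stretch of the path in which the bonds change, the electronic energy at B3LYP-D3(BJ)/def2-SVP in the gas phase lies 7.0 kcal/mol above the minimum at the reactant end of the path; C8-S6 measures 2.76 Å (bond order 0.10), C2-O3 measures 2.67 Å (0.04). From the point at 99% of that stretch the energy has 2.2 kcal/mol yet to fall to the minimum at the product end of the path. The calculation gives a reaction energy that comes to 4.8 kcal/mol in electronic energy between the minima at the two ends of the path at B3LYP-D3(BJ)/def2-SVP in the gas phase.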